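I begin with the ring of six atoms in which the bonds change, and I read it off the reaction as drawn: `CC/[CH:1]=[CH:8]/[CH:9]=[CH2:3].C[C:5](C(=O)C(F)(F)F)=[CH2:2]>>CC[C@H:1]1[CH:8]=[CH:9][CH2:3][CH2:2][C@:5]1(C)C(=O)C(F)(F)F`. Going round, the ring runs C1, C8, C9, C3, C2, C5. C1 carries the ethyl group. C5 carries the methyl group and the trifluoroacetyl group. C3 and C2 are methylene ends. C3-C2 forms. C1-C5 forms. C9-C8 rises to a double bond. C3-C9 drops to a single bond. C8-C1 drops to a single bond. C2-C5 drops to a single bond. The step drawn here, read from left to right, is a Diels-Alder reaction. The transition state is exo, with the carbonyl of the trifluoroacetyl group s-cis to the reacting C2-C5 double bond.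

Now the open questions. How high is the barrier of this one saddle point? Which number do I mean when I say the barrier? How far does it move with the kind of energy? How far with the level of theory?

I fix my convention now: unless something else is named, barriers are counted from the separated molecules and given in electronic energy, in the gas phase, at ωB97M-V/def2-TZVP//B3LYP-D3(BJ)/def2-SVP. On that footing the calculation gives a barrier of 16.8 kcal/mol at ωB97M-V/def2-TZVP//B3LYP-D3(BJ)/def2-SVP in the gas phase, in electronic energy, above the separated molecules.

I go through the kinds of energy in turn. Zero-point energy comes in next, and the saddle point has a barrier of 18.5 kcal/mol at ωB97M-V/def2-TZVP//B3LYP-D3(BJ)/def2-SVP in the gas phase, in electronic energy with zero-point energy, above the separated molecules. I also note the shift at the level of the geometry: at B3LYP-D3(BJ)/def2-SVP in the gas phase, electronic energy with zero-point energy in place of electronic energy raises the barrier, counted from the separated molecules, by 1.7 kcal/mol.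

Enthalpy is my next stop. Here I get a barrier of 17.9 kcal/mol at ωB97M-V/def2-TZVP//B3LYP-D3(BJ)/def2-SVP in the gas phase, in enthalpy, above the separated molecules. The matching shift is this: at B3LYP-D3(BJ)/def2-SVP in the gas phase, enthalpy in place of electronic energy raises the barrier, counted from the separated molecules, by 1.1 kcal/mol.

The free energy of activation is the difference in Gibbs free energy between the saddle point and the starting molecules, and it is the quantity that enters the rate constant. I write down a barrier of 31.5 kcal/mol at ωB97M-V/def2-TZVP//B3LYP-D3(BJ)/def2-SVP in the gas phase, in free energy (harmonic, 1 atm), above the separated molecules. Its shift comes with it: at B3LYP-D3(BJ)/def2-SVP in the gas phase, free energy (harmonic, 1 atm) in place of electronic energy raises the barrier, counted from the separated molecules, by 14.7 kcal/mol.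

Now I change the treatment of the low modes. That step brings a barrier of 32.5 kcal/mol at ωB97M-V/def2-TZVP//B3LYP-D3(BJ)/def2-SVP in the gas phase, in free energy (low modes after Grimme, 1 atm), above the separated molecules. The shift reads alongside it: at B3LYP-D3(BJ)/def2-SVP in the gas phase, free energy (low modes after Grimme, 1 atm) in place of electronic energy raises the barrier, counted from the separated molecules, by 15.7 kcal/mol.

The standard state is what remains. With harmonic modes I have a barrier of 29.6 kcal/mol at ωB97M-V/def2-TZVP//B3LYP-D3(BJ)/def2-SVP in the gas phase, in free energy (harmonic, 1 M), above the separated molecules. With the low-mode treatment I have a barrier of 30.6 kcal/mol at ωB97M-V/def2-TZVP//B3LYP-D3(BJ)/def2-SVP in the gas phase, in free energy (low modes after Grimme, 1 M), above the separated molecules.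

Next I hold the structures still and change only the level. Keeping the structures of the saddle point and of the minima on both sides as B3LYP-D3(BJ)/def2-SVP gave them, the barrier in electronic energy above the separated molecules in the gas phase is 7.9 kcal/mol at B3LYP-D3(BJ)/def2-SVP, 12.6 kcal/mol at B3LYP-D3(BJ)/def2-TZVP, 16.1 kcal/mol at M06-2X/def2-TZVP, 11.9 kcal/mol at ωB97X-D/def2-SVP and 16.8 kcal/mol at ωB97M-V/def2-TZVP. I take the shifts one at a time. With B3LYP-D3(BJ)/def2-SVP as the reference, B3LYP-D3(BJ)/def2-TZVP//B3LYP-D3(BJ)/def2-SVP gives a barrier, counted from the separated molecules, that is 4.7 kcal/mol higher, in electronic energy in the gas phase. Then, with B3LYP-D3(BJ)/def2-SVP as the reference, ωB97X-D/def2-SVP//B3LYP-D3(BJ)/def2-SVP gives a barrier, counted from the separated molecules, that is 4.0 kcal/mol higher, in electronic energy in the gas phase. Then, with B3LYP-D3(BJ)/def2-SVP as the reference, M06-2X/def2-TZVP//B3LYP-D3(BJ)/def2-SVP gives a barrier, counted from the separated molecules, that is 8.2 kcal/mol higher, in electronic energy in the gas phase.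

The path ends at the ring `CC[C@H]1C=CCC[C@]1(C)C(=O)C(F)(F)F`. The step has a reaction energy of -32.2 kcal/mol at B3LYP-D3(BJ)/def2-SVP in the gas phase, in electronic energy, between the minima at the two ends of the path. The step shows a reaction energy of -36.3 kcal/mol at ωB97M-V/def2-TZVP//B3LYP-D3(BJ)/def2-SVP in the gas phase, in electronic energy, between the minima at the two ends of the path.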